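The bonds to be made and broken in `C[C:4]1(C)[CH:1]=[C:2](c2ccc(F)cc2)[CH:8]=[CH:3][S:6]1>>C[C:4](C)=[CH:1]/[C:2](c1ccc(F)cc1)=[CH:8]\[CH:3]=[S:6]` reduce to one, S6-C4, which breaks. As drawn, from left to right, this step is a six-electron ring opening of a 2H-thiopyran, in which the bond from sulfur to the saturated ring carbon breaks, to an open-chain thiocarbonyl compound with a cis middle double bond.

The drawing carries no formal charge on any atom, and reactant and product are isomers, with one molecule on each side. The reactant is a six-membered ring of S6, C4, C1, C2, C8 and C3, with sulfur as its one heteroatom. C4 bears two methyl groups and no hydrogen, and its remaining bonds go to S6 and C1. C1 carries one hydrogen and is double-bonded to C2. C2 bears a para-fluorophenyl group and is joined by a single bond to C8. C8 and C3 each carry one hydrogen and share the second ring double bond, and C3 is singly bonded to S6, which has no substituent beyond its two ring bonds.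

With S6-C4 broken, S6-C3 rises to a double bond, C4-C1 rises to a double bond and C2-C8 rises to a double bond. C1-C2 drops to a single bond and C8-C3 drops to a single bond. In the open chain, S6 is a terminal sulfur bound to C3 alone, and C4 is an alkene carbon bearing its two methyl groups and C1.

Barriers from the reactant at its lowest located minimum, in electronic energy, in the gas phase, on geometries optimised at B3LYP-D3(BJ)/def2-SVP. This step's barrier reads 21.0 kcal/mol at B3LYP-D3(BJ)/def2-SVP and 29.6 kcal/mol at ωB97M-V/def2-TZVP, a move by +8.6 kcal/mol. Computed alike, 290 steps of its class show a median move of +8.0 kcal/mol; eight of ten moves range from +7.2 kcal/mol to +8.5 kcal/mol: this step lies over the upper end of that span. Take what B3LYP-D3(BJ)/def2-SVP gives for the barrier of a next step computed alike, add the class's median, and the result estimates the ωB97M-V/def2-TZVP barrier within an allowance of 0.8 kcal/mol: of the steps counted, eight of ten or more bear that out. The bare distance between this step's two barriers is 8.6 kcal/mol; once the median is added the distance is 0.6 kcal/mol (the sum: 29.0 kcal/mol): within the allowance; the allowance is the greater distance from the median to an end of the span, so a step past the end nearer the median may still lie within it. This step is one of the 290 steps counted.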